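Let us start with what is drawn on the board: `CC[C:1](=[O:6])[C@:2](O)([O-:9])[CH:3](F)F>>CC[C@@:1]([O-:6])([C:2](O)=[O:9])[CH:3](F)F`. On the left, C1 carries an ethyl group and a double bond to O6, and it is joined to C2. C2 next door carries a hydroxyl group, the negatively charged O9 and a difluoromethyl group, whose carbon is C3. C3 itself holds two fluorine atoms and one hydrogen. So C2 has four groups around it, and the drawing gives it a defined configuration. On the right, the difluoromethyl group is bonded to C1, O6 bears the negative charge, and C2 is the carbon of a carboxylic acid group, with a double bond to O9 and the hydroxyl group still on it. Now C1 is the centre with a defined configuration. One negative charge stands on each side of the arrow.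

As drawn, from left to right, this step is a 1,2-shift of a carbon group in the hydroxide adduct of an aliphatic 1,2-diketone, the migration step of the benzilic acid rearrangement.

Reading the two sides against each other, C3-C1 forms and C2-C3 breaks. In the same step, as drawn, C1-O6 drops to a single bond and O9-C2 rises to a double bond. Both of the bonds that carry C3 are what we want to follow. Two conventions now. The level is B3LYP-D3(BJ)/ma-def2-SVP (with p functions on hydrogen) in a conductor-like polarizable continuum model of water and the energies are given in electronic energy, unless something else is named; a barrier is counted from the minimum at the reactant end of the path; the geometries were optimised in that medium too. Likewise, the charges are IAO charges and the bond orders are of Wiberg's kind, in the IAO basis.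

We take C3 and its distances to C2 and C1. In the calculation, 3% into the stretch of the path in which the bonds change, the electronic energy at B3LYP-D3(BJ)/ma-def2-SVP (with p functions on hydrogen) in a conductor-like polarizable continuum model of water stands at 9.2 kcal/mol above the minimum at the reactant end of the path; C3-C1 is 2.41 Å long (bond order 0.03), C2-C3 is 1.66 Å long (0.81).

Where does the transition state lie? The transition state comes at 42% of the stretch of the path in which the bonds change. What do C3-C1 and C2-C3 look like at that point? 42% into the stretch of the path in which the bonds change, the electronic energy at B3LYP-D3(BJ)/ma-def2-SVP (with p functions on hydrogen) in a conductor-like polarizable continuum model of water stands at 22.1 kcal/mol above the minimum at the reactant end of the path; C3-C1 is 2.28 Å long (bond order 0.23), C2-C3 is 2.14 Å long (0.32). How far have the bond changes come there? Judged by how far the bond changes have come at the transition state, 45% on average (under 40% early, over 60% late), the transition state is central; the per cent of the stretch says where it lies on the way, which is another measure.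

And how high is that transition state? The calculation gives a barrier in electronic energy above the minimum at the reactant end of the path at B3LYP-D3(BJ)/ma-def2-SVP (with p functions on hydrogen) in a conductor-like polarizable continuum model of water that comes to 22.1 kcal/mol. Beside it stands a barrier in electronic energy above the minimum at the reactant end of the path at ωB97M-V/def2-TZVP//B3LYP-D3(BJ)/ma-def2-SVP (with p functions on hydrogen) in a conductor-like polarizable continuum model of water that comes to 26.0 kcal/mol. Along the path the bonds change in one stage.

We return to C3, and to the same two distances. On the computed path, 98% into the stretch of the path in which the bonds change, the electronic energy at B3LYP-D3(BJ)/ma-def2-SVP (with p functions on hydrogen) in a conductor-like polarizable continuum model of water stands at 4.0 kcal/mol above the minimum at the reactant end of the path; C3-C1 is 1.68 Å long (bond order 0.81), C2-C3 is 2.37 Å long (0.03). At 98% of that stretch the path is not yet at its end: the energy there lies 8.8 kcal/mol above the minimum at the product end of the path. For the step as a whole, the calculation finds a reaction energy in electronic energy between the minima at the two ends of the path at B3LYP-D3(BJ)/ma-def2-SVP (with p functions on hydrogen) in a conductor-like polarizable continuum model of water that comes to -4.8 kcal/mol.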